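`N#C[C:2]1=[CH:4]CC[CH:8]=[CH:5]1.O=[N+]([O-])[C:1]#[C:9]C(F)(F)F`

We change one thing on this board: the group on C2 of the ring. One member carries a cyano group there, the other a methyl group. Let us draw the cyano member in full: `N#C[C:2]1=[CH:4]CC[CH:8]=[CH:5]1.O=[N+]([O-])[C:1]#[C:9]C(F)(F)F>>N#C[C:2]1=[CH:5][C@H:8]2CC[C@@H:4]1[C:1]([N+](=O)[O-])=[C:9]2C(F)(F)F`. The methyl member starts from `CC1=CCCC=C1` and meets the same partner, `O=[N+]([O-])C#CC(F)(F)F`.

Let us read the drawing. C4, C2, C5 and C8 make up the diene, and C1 and C9 are the alkyne carbons, C1 bearing the nitro group and C9 the trifluoromethyl group. C4-C1 forms, and C8-C9 forms. C2-C5 rises to a double bond, C4-C2 drops to a single bond, C5-C8 drops to a single bond, and C1-C9 drops from a triple to a double bond. C2 forms no new bond itself. It sits next to C4, an atom that does.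

That leaves us some open questions. How high is the barrier in each member? How long are the two new bonds at the transition state, and how evenly do they change? What charge sits on C4? Where does each reaction end?

Before we write any energy: unless the sentence names something else, read every energy as electronic energy at ωB97M-V/def2-TZVP on geometries from B3LYP-D3(BJ)/def2-SVP in the gas phase and every barrier as measured from the separated molecules. In the calculation, from the methyl member to the cyano member the barrier in electronic energy above the separated molecules at ωB97M-V/def2-TZVP//B3LYP-D3(BJ)/def2-SVP in the gas phase goes up by 3.7 kcal/mol, from 5.8 kcal/mol to 9.5 kcal/mol.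

Now we look at each transition state, and one convention goes on the board: by bond order is meant the Wiberg bond order in the IAO basis, by charge the IAO charge, at B3LYP-D3(BJ)/def2-SVP. The group stands on C2, and C4 is its neighbour. The bond to ask about next is C4-C1. The optimised structures have C4-C1 measuring 2.39 Å at the transition state of the cyano member, and C4-C1 measuring 2.42 Å at the transition state of the methyl member.

Then comes the other new bond, at the opposite end of the diene. Here C8-C9 at the transition state of the cyano member, 2.37 Å, is longer than that bond at the transition state of the methyl member, 2.32 Å.

How do the two bonds compare within each member? For the cyano member, C8-C9 and C4-C1 are about equally far along at the transition state of the cyano member. For the methyl member, C4-C1 at the transition state of the methyl member, 2.42 Å, is longer than C8-C9, 2.32 Å.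

And the charge on the neighbour of the group? Here the charge on C4 at the transition state of the methyl member, -0.09 e, is more negative than that at the transition state of the cyano member, -0.06 e. Turning to three further atoms, the two members are about the same in the charge on C8, the charge on C1 and the charge on C9, all at the transition state.

Where on the path do these saddle points stand? The transition state is early in both members.

Where does each reaction end? The reaction energy in electronic energy between the separate, relaxed molecules of the two sides at ωB97M-V/def2-TZVP//B3LYP-D3(BJ)/def2-SVP in the gas phase for the methyl member, -77.1 kcal/mol, is lower than that for the cyano member, -73.6 kcal/mol.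

We finish with the barriers once more. The barrier in electronic energy above the separated molecules at B3LYP-D3(BJ)/def2-SVP in the gas phase for the methyl member, -1.2 kcal/mol, is lower than that for the cyano member, 2.7 kcal/mol.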